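Reading the structures as drawn, `c1ccc([C:7]#[N+:3][CH2-:5])cc1.FC(F)C[C:2]#[CH:4]>>FC(F)C[C:2]1=[CH:4][C:7](c2ccccc2)=[N:3][CH2:5]1` puts a phenyl group on C7 and leaves C5 a methylene end bonded to N3, with formal charges on N3 and C5. On the other partner, C4 carries a hydrogen and C2 carries a difluoroethyl group. Two bonds form, C7-C4 and C5-C2. The product is drawn with a five-membered ring.

The step drawn here, read from left to right, is a 1,3-dipolar cycloaddition of a nitrile ylide to an alkyne.

From the structures one would expect a highly reactive dipole that needs little distortion. The forecaster reasoned that the phenyl group on C7 would temper this reactivity only modestly. It argued that the difluoroethyl group would lower the empty orbital of the alkyne and improve the match with the ylide. It thought that a terminal alkyne would be a somewhat less reactive partner, but that the dipole's own reactivity would outweigh this. The forecaster concluded that the barrier should be low. The forecaster reasoned that two pi bonds would be traded for two sigma bonds, so the step should run strongly downhill. It expected the saturated C5 in the ring to hold that release back somewhat.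

How high is the saddle point? Unless something else is named, an energy here is an electronic energy at ωB97M-V/def2-TZVP on geometries from B3LYP-D3(BJ)/def2-SVP in the gas phase, and a barrier is counted from the separated molecules. The calculation arrives at a barrier in electronic energy above the separated molecules at ωB97M-V/def2-TZVP//B3LYP-D3(BJ)/def2-SVP in the gas phase that comes to 8.0 kcal/mol. The blind forecast of 9.0 kcal/mol for the barrier in electronic energy above the separated molecules at ωB97M-V/def2-TZVP//B3LYP-D3(BJ)/def2-SVP in the gas phase was 1.0 kcal/mol too high, which counts as a hit.

The same saddle point can be quoted in other kinds of energy. Zero-point energy enters next, and the saddle point then shows a barrier in electronic energy with zero-point energy above the separated molecules at ωB97M-V/def2-TZVP//B3LYP-D3(BJ)/def2-SVP in the gas phase that comes to 8.6 kcal/mol. The enthalpy of activation is the heat content of the saddle point minus that of the separated molecules, with the zero-point and thermal vibrational terms included. The thermal terms yield a barrier in enthalpy above the separated molecules at ωB97M-V/def2-TZVP//B3LYP-D3(BJ)/def2-SVP in the gas phase that comes to 8.5 kcal/mol. Free energy comes next, with a barrier in free energy (harmonic, 1 atm) above the separated molecules at ωB97M-V/def2-TZVP//B3LYP-D3(BJ)/def2-SVP in the gas phase that comes to 19.7 kcal/mol. Going from electronic energy to free energy (harmonic, 1 atm) at B3LYP-D3(BJ)/def2-SVP in the gas phase raises the barrier, counted from the separated molecules, by 11.7 kcal/mol. A separate treatment of the low modes leads to a barrier in free energy (low modes after Grimme, 1 atm) above the separated molecules at ωB97M-V/def2-TZVP//B3LYP-D3(BJ)/def2-SVP in the gas phase that comes to 21.5 kcal/mol. A change of standard state gives a barrier in free energy (harmonic, 1 M) above the separated molecules at ωB97M-V/def2-TZVP//B3LYP-D3(BJ)/def2-SVP in the gas phase that comes to 17.8 kcal/mol. Applied to the low-mode treatment as well, the same change gives a barrier in free energy (low modes after Grimme, 1 M) above the separated molecules at ωB97M-V/def2-TZVP//B3LYP-D3(BJ)/def2-SVP in the gas phase that comes to 19.6 kcal/mol.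

The barrier can also be followed from one method to another on unchanged structures. Keeping the structures of the saddle point and of the minima on both sides as B3LYP-D3(BJ)/def2-SVP gave them, the barrier in electronic energy above the separated molecules in the gas phase is 5.2 kcal/mol at B3LYP-D3(BJ)/def2-SVP, 6.2 kcal/mol at M06-2X/6-31G(d), 4.4 kcal/mol at PBE0-D3(BJ)/def2-SVP, 8.2 kcal/mol at ωB97X-D/6-311+G(d,p) and 8.0 kcal/mol at ωB97M-V/def2-TZVP. Each alternative can then be read against the method that supplied the geometries. Set against B3LYP-D3(BJ)/def2-SVP, M06-2X/6-31G(d)//B3LYP-D3(BJ)/def2-SVP moves the barrier, counted from the separated molecules, by 1.0 kcal/mol, which counts as about the same, both in electronic energy in the gas phase. Likewise, set against B3LYP-D3(BJ)/def2-SVP, PBE0-D3(BJ)/def2-SVP//B3LYP-D3(BJ)/def2-SVP moves the barrier, counted from the separated molecules, by 0.8 kcal/mol, which counts as about the same, both in electronic energy in the gas phase. Finally, set against B3LYP-D3(BJ)/def2-SVP, ωB97X-D/6-311+G(d,p)//B3LYP-D3(BJ)/def2-SVP raises the barrier, counted from the separated molecules, by 3.0 kcal/mol, both in electronic energy in the gas phase.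

Where does the step lead? The step ends in a reaction energy in electronic energy between the minima at the two ends of the path at ωB97M-V/def2-TZVP//B3LYP-D3(BJ)/def2-SVP in the gas phase that comes to -93.0 kcal/mol. It also shows a reaction energy in electronic energy between the minima at the two ends of the path at B3LYP-D3(BJ)/def2-SVP in the gas phase that comes to -89.9 kcal/mol. The calculation records a reaction energy in electronic energy between the separate, relaxed molecules of the two sides at ωB97M-V/def2-TZVP//B3LYP-D3(BJ)/def2-SVP in the gas phase that comes to -97.2 kcal/mol. The blind forecast of -57.0 kcal/mol for the reaction energy in electronic energy between the separate, relaxed molecules of the two sides at ωB97M-V/def2-TZVP//B3LYP-D3(BJ)/def2-SVP in the gas phase was 40.2 kcal/mol too high.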